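`FC(F)(F)O[C@@H:2]1[CH2:3][CH:4]=[N:9]1`

The bonds that have to be made and broken lie among C2, C3, C4 and N9 in the drawn reaction, `FC(F)(F)O[C@@H:2]1[CH2:3][CH:4]=[N:9]1>>FC(F)(F)O/[CH:2]=[N:9]/[CH:4]=[CH2:3]`: they are C3-C2, C3-C4, N9-C2 and C4-N9. The step drawn here, read from left to right, is a four-electron ring opening of a 1-azetine.

The reactant is a four-membered ring of three carbon atoms and one nitrogen atom, closed by C2, C3, C4 and N9. The ring holds one double bond, between C4 and N9, and C4 carries one hydrogen. C3 is a methylene group between C2 and C4. N9 bears no hydrogen and is bonded to C2 and C4, the two carbons that flank C3. C2 is the stereocentre of the drawn molecule: besides its two ring bonds, to C3 and N9, it holds one hydrogen and the oxygen of a trifluoromethoxy group, the only substituent on the ring. Both structures are neutral, with no formal charge on any atom.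

Of the four bonds, one is severed: C3-C2 breaks, and the ring opens there. The other three keep their atoms joined and change order. C4-N9 drops to a single bond. N9-C2 rises to a double bond. C3-C4 rises to a double bond. No hydrogen changes its atom in the drawing: C2 and C4 carry one each on both sides of the arrow, and C3 carries two. The trifluoromethoxy group appears in none of these changes.

The product is an open chain whose two double bonds are separated by the single bond C4-N9. C3 is now a terminal methylene, and C2 bears its hydrogen and the oxygen, which is drawn trans to C4 across the new carbon-nitrogen double bond. C2 is a stereocentre no longer.

Both barriers count from the reactant at its lowest located minimum, at B3LYP-D3(BJ)/def2-SVP in the gas phase, with geometries and harmonic frequencies of that level; in this class one molecule passes through the saddle point. Zero-point energy is what a molecule's vibrations keep at absolute zero; a barrier takes in its change from starting point to saddle point. This reaction's barrier: 25.5 kcal/mol in electronic energy, 24.1 kcal/mol with zero-point energy; the correction is -1.4 kcal/mol. 329 reactions of the class are counted: their median correction is -1.8 kcal/mol, and four of five run from -2.1 kcal/mol to -1.5 kcal/mol. What to try on a further reaction of the class: take off 1.8 kcal/mol, allow a margin of 0.3 kcal/mol; at least four cases in five stayed inside that. Here: 25.5 kcal/mol less 1.8 kcal/mol leaves 23.7 kcal/mol, against 24.1 kcal/mol computed: 0.4 kcal/mol apart, outside the margin.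

How often such an estimate holds was counted on some computed cases of the class; for further cases it may hold less often.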